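Which bonds have to be made and broken in `N[C:8](CO[CH2:5]O)=[O:7]>>N[C:8]1([OH:7])CO[CH:5]1O`?

Start with the labels: C5-C8 forms, O7-H5 forms and C5-H5 breaks, while C8-O7 drops to a single bond. A class means here the same pattern of bonds that form, break or change their order, between the same elements; its members are steps of two public data sets, computed anew.

Now take the reactant along its chain. `N[C:8](=[O:7])CO[CH2:5]O` is an open chain with an amide group at one end: C8 bears the amino group, the doubly bonded O7 and a methylene group. That methylene group is joined to an ether oxygen, and the ether oxygen is joined to C5. C5 bears a hydroxyl group and two hydrogens, and H5 is one of those two. Between C5 and C8 stand the ether oxygen and the methylene group, and O7 bears no hydrogen in this structure.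

In the same step H5 ends on O7 and C5 is bonded to C8. At the saddle point the reacting atoms C5, C8, O7 and H5 form a ring of four atoms. The amino group on C8, the hydroxyl group on C5, the methylene group and the ether oxygen keep their bonds as drawn.

The product `N[C:8]1([OH:7])CO[CH:5]1O` holds a new four-membered ring, closed by C5-C8 and made up of C5, C8, the methylene carbon and the ether oxygen. C8 now bears the amino group and a hydroxyl group made of O7 and the former H5, and C5 bears its hydroxyl group and one hydrogen.

Barriers from the minimum at the reactant end of the path, in electronic energy, in the gas phase, on geometries optimised at B3LYP-D3(BJ)/def2-SVP. This step's barrier is 81.9 kcal/mol at B3LYP/def2-SVP and 81.0 kcal/mol at B3LYP-D3(BJ)/def2-SVP: it moves by -0.9 kcal/mol. In its class, 95 steps computed alike, the same change comes to -0.5 kcal/mol in the median and to between -1.4 kcal/mol and 0.0 kcal/mol in eight of ten: this step lies inside that span. The class's median move, -0.5 kcal/mol, is small: what counts on a next step of this class computed alike is the allowance: the barrier at B3LYP/def2-SVP with the median added came within 0.9 kcal/mol of the barrier at B3LYP-D3(BJ)/def2-SVP in eight of ten or more of these steps. On this step itself 81.9 kcal/mol with the median added gives 81.4 kcal/mol, 0.4 kcal/mol from the 81.0 kcal/mol at B3LYP-D3(BJ)/def2-SVP: within that allowance; with nothing added the two barriers lie 0.9 kcal/mol apart; this step is itself among the 95 steps counted.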